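You ask: when this tetrazole loses dinitrogen, which bonds change, and how high is the barrier?

Read the groups off the drawing: `CCOc1ccccc1-[n:7]1[n:1][n:8][c:6](C)[n:5]1>>CCOc1ccccc1[N-:7][N+:5]#[C:6]C.[N:1]#[N:8]`. As drawn, from left to right, this step is a loss of dinitrogen from a 2,5-disubstituted tetrazole to a nitrile imine.

The ring of the reactant holds four nitrogen atoms and one carbon, in the sequence N7, N1, N8, C6, N5, and N5 is bonded back to N7. Two groups sit on that ring. N7 carries an aryl group, a benzene ring with an ethoxy group on the carbon next to the one bonded to N7. C6 carries a methyl group. N1, N8 and N5 bear no substituent. N1 and N8 are neighbours, and they stand between the two substituted ring atoms, N7 and C6.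

Now the bonds. Two bonds of the ring break, N7-N1 and C6-N8. These are exactly the two links that tie the N1, N8 pair to the rest of the ring, so that pair leaves as `[N:1]#[N:8]`, with N1 and N8 joined by a triple bond. The ring is gone, and what remains is the open chain `C[C:6]#[N+:5][N-:7]c1ccccc1OCC`. In it, C6-N5 is drawn as a triple bond, and C6 keeps its methyl group. N5 bears a positive formal charge. N7, which holds the aryl group and stays bonded to N5, bears a negative formal charge. The ethoxy group, the methyl group and the benzene ring keep all their bonds.

Gas phase, electronic energies, barriers from the reactant at its lowest located minimum; the geometries come from B3LYP-D3(BJ)/def2-SVP. This step's barrier reads 38.9 kcal/mol at B3LYP/def2-SVP and 38.2 kcal/mol at B3LYP-D3(BJ)/def2-SVP, a move by -0.7 kcal/mol. Over 125 steps of the class, computed alike, that change has a median of 0.0 kcal/mol; its middle eight tenths run from -0.5 kcal/mol to +0.2 kcal/mol: this step lies under the lower end of that span. Between B3LYP/def2-SVP and B3LYP-D3(BJ)/def2-SVP the class's median move is small, 0.0 kcal/mol: on a next step of this class computed alike it is the allowance that counts: 0.5 kcal/mol around the barrier at B3LYP/def2-SVP with the median added, as in eight of ten or more of these steps. This step's own sum, 38.9 kcal/mol, misses its barrier at B3LYP-D3(BJ)/def2-SVP by 0.7 kcal/mol: more than the allowance.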